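`N#C[C:1]([CH:4]=[CH2:6])=[CH2:2].C[C:9](c1ccco1)=[S:3]>>C[C@:9]1(c2ccco2)[CH2:6][CH:4]=[C:1](C#N)[CH2:2][S:3]1`

`N#C[C:1]([CH:4]=[CH2:6])=[CH2:2].C[C:9](C1CC1)=[S:3]>>C[C@:9]1(C2CC2)[CH2:6][CH:4]=[C:1](C#N)[CH2:2][S:3]1`

Each of the two reactions drawn here, read from left to right, is a hetero-Diels-Alder reaction of a diene with a thiocarbonyl compound.

Swap one group and you have the other reaction: the 2-furyl member carries a 2-furyl group on C9, and the cyclopropyl member carries a cyclopropyl group on that same atom. Everything else in the two drawings is the same. The diene is a chain of four carbons, C2, C1, C4 and C6, with a double bond at each end and a cyano group on C1. Its partner is a thiocarbonyl compound: C9 is double-bonded to S3 and bears a methyl group next to the changed group.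

In both reactions two bonds form, C6-C9 and C2-S3. No atom leaves. C9-S3 drops to a single bond, C1-C2 drops to a single bond, C6-C4 drops to a single bond, and C4-C1 rises to a double bond.

The changed group therefore sits directly on a reacting atom, C9, which gains a bond to C6. It lies outside the new ring. Each product is a six-membered ring of S3, C2, C1, C4, C6 and C9, with the cyano group on C1 of the ring double bond. C9 ends up as a ring carbon bearing the methyl group and the changed group.

The numbers compared are electronic energies at B3LYP-D3(BJ)/def2-SVP; no lower barrier is named where the two lie within 1.0 kcal/mol; both members' barriers are counted from the separated molecules; no structure is optimised anew in the solvent model: the geometries are the gas-phase ones.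

The 2-furyl member comes to a barrier of 3.7 kcal/mol in the gas phase, the cyclopropyl member to one of 7.9 kcal/mol; between the two lies a gap of 4.2 kcal/mol, the 2-furyl member being the lower.

In a conductor-like polarizable continuum model of toluene the calculation gives 4.1 kcal/mol for the 2-furyl member and 8.2 kcal/mol for the cyclopropyl member; between the two lies a gap of 4.1 kcal/mol, the 2-furyl member being the lower.

The barriers move by +0.4 kcal/mol for the 2-furyl member and by +0.3 kcal/mol for the cyclopropyl member between the gas phase and the conductor-like model of toluene; the cyclopropyl member's barrier less the 2-furyl member's makes a gap of +4.2 kcal/mol before the change and of +4.1 kcal/mol after, a move of 0.1 kcal/mol.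

Over 80 counted pairs, made of 107 reactions of this class, a single barrier moves by a median of 0.4 kcal/mol, the gap of a pair by a median of 0.2 kcal/mol, signs left aside; eight of ten gaps stay within 0.4 kcal/mol; of the 57 pairs with a called gap in the gas phase the order is the same in the conductor-like model of toluene for 57, the other way round for none and too close to call for none; this pair is one of those counted.

Turning to a further pair of the class, the gap in the conductor-like model of toluene is usually found within 0.4 kcal/mol of the gap in the gas phase; against a gap's 0.2 kcal/mol, a barrier's own median move is 0.4 kcal/mol: twice as much or more; how true the continuum model is lies outside these numbers.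

Worked on this pair: a move of 0.1 kcal/mol, within the allowance of 0.4 kcal/mol; and the order stands: the lower barrier is the 2-furyl member's in the gas phase and in the conductor-like model of toluene.

How often such an estimate holds was counted on some computed cases of the class; for further cases it may hold less often.

On the same geometries the more reliable ωB97M-V/def2-TZVP gives gas-phase barriers of 10.7 kcal/mol for the 2-furyl member and 14.5 kcal/mol for the cyclopropyl member.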